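In the carbodiimide `CN=[C:6]=[N:5]C`, the central carbon C6 stands between two nitrogens, N5 and a second one, and each nitrogen carries a methyl group. In the carboxylic acid `C[C:7](=[O:1])[OH:3]`, C7 carries a methyl group, is doubly bonded to O1 and singly bonded to O3, and O3 holds H3. The reaction as drawn is `CN=[C:6]=[N:5]C.C[C:7](=[O:1])[OH:3]>>C/N=[C:6](/[NH:5]C)[O:1][C:7](C)=[O:3]`. As drawn, from left to right, this step is an addition of a carboxylic acid to a carbodiimide over a ring of six, giving the O-acylisourea. In the drawing, N5-H3 forms, C6-O1 forms and O3-H3 breaks. N5-C6 drops to a single bond, O1-C7 drops to a single bond, and C7-O3 rises to a double bond.

The forecaster reasoned that the acid could deliver O1 and H3 within one cycle of O1, C7, O3, H3, N5 and C6, and it expected this organised cycle to decide the height of the barrier. The forecaster reasoned that N5 would be basic enough to pull H3 from the acid, and it expected N5-H3 to change before O3-H3. The forecaster argued that a protonated N5 would turn C6 into a better electrophile, and that O1 would close the carbon-oxygen bond on the descent. The forecaster expected a path in two stages through one saddle. The transition state should sit midway.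

In what follows, energies are given in electronic energy at B3LYP-D3(BJ)/def2-SVP in the gas phase, unless something else is named, and a barrier is counted from the complex of the two partners. Bond orders are Wiberg bond orders in the IAO basis. The atoms to look at are H3, between O3 and N5, and the pair C6 and O1. 1% into the stretch of the path in which the bonds change, the electronic energy at B3LYP-D3(BJ)/def2-SVP in the gas phase stands at 4.6 kcal/mol above the complex of the two partners; N5-H3 is 1.65 Å long (bond order 0.17), C6-O1 is 2.46 Å long (0.03), O3-H3 is 1.01 Å long (0.68).

Where does the transition state lie? The transition state lies at 37% of the stretch of the path in which the bonds change. The climb to it comes out as a barrier in electronic energy above the complex of the two partners at ωB97M-V/def2-TZVP//B3LYP-D3(BJ)/def2-SVP in the gas phase that comes to 17.1 kcal/mol. The path's own profile carries a barrier in electronic energy above the complex of the two partners at B3LYP-D3(BJ)/def2-SVP in the gas phase that comes to 15.2 kcal/mol. The blind forecast of 13.0 kcal/mol for the barrier in electronic energy above the complex of the two partners at B3LYP-D3(BJ)/def2-SVP in the gas phase came out 2.2 kcal/mol too low.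

How far have the bonds come at that saddle? The blind forecast that the transition state would be central holds: judged by how far the bond changes have come at the transition state, 47% on average (under 40% early, over 60% late), the transition state is central; the per cent of the stretch says where it lies on the way, which is another measure.

Do the bonds change together or one after the other? Along the path N5-H3 changes before C6-O1, and along the path O3-H3 changes before C6-O1. The blind forecast that N5-H3 would change before O3-H3 along the path does not hold: along the path O3-H3 and N5-H3 change together. As for the shape of the path, the forecast that the path would run in two stages does not hold: along the path the bonds change in one stage.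

Back to H3 and the pair C6 and O1, now on the descent. 73% into the stretch of the path in which the bonds change, the electronic energy at B3LYP-D3(BJ)/def2-SVP in the gas phase stands at 6.0 kcal/mol above the complex of the two partners; N5-H3 is 1.03 Å long (bond order 0.77), C6-O1 is 1.64 Å long (0.68), O3-H3 is 1.63 Å long (0.11). At 73% of that stretch the path is not yet at its end: the energy there lies 12.8 kcal/mol above the minimum at the product end of the path. The calculation gives a reaction energy in electronic energy between the minima at the two ends of the path at B3LYP-D3(BJ)/def2-SVP in the gas phase that comes to -6.8 kcal/mol.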